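Two bonds have to be made in `CC[CH:1]=[C:2]=O.CC(C(C)C)=[C:4]=[O:8]>>CC[C@@H:1]1[C:2](=O)[O:8]/[C:4]1=C(/C)C(C)C`: C1-C4 and C2-O8. C1 carries the ethyl group and C2 is the carbonyl carbon beside it. C4 is the carbonyl carbon of the partner and O8 is its oxygen. C1-C2 drops to a single bond, and C4-O8 drops to a single bond. The drawn product has a four-membered ring, with C1, C2, O8 and C4 joined in that order. Outside the ring, C2 bears a carbonyl oxygen, and C4 keeps a double bond to the carbon with the methyl and isopropyl groups. The step drawn here, read from left to right, is a [2+2] cycloaddition of two ketenes to a 4-alkylidene beta-lactone (the diketene type).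

How high does this saddle point lie, what separates the two sides in energy, and how far do those numbers differ from level to level? The saddle point and the minima on both sides were optimised at B3LYP-D3(BJ)/def2-SVP, and each other level below is a single point on those geometries. What follows is electronic energy at B3LYP-D3(BJ)/def2-SVP in the gas phase wherever nothing else is named, with each barrier counted from the separated molecules. The calculation finds a barrier of 17.2 kcal/mol in electronic energy above the separated molecules at B3LYP-D3(BJ)/def2-SVP in the gas phase. The step as drawn comes with a -34.0 kcal/mol reaction energy in electronic energy between the separate, relaxed molecules of the two sides at B3LYP-D3(BJ)/def2-SVP in the gas phase.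

What does a new basis set give on the same geometries, with the same functional? Here the climb comes out as a barrier of 20.3 kcal/mol in electronic energy above the separated molecules at B3LYP-D3(BJ)/def2-TZVP//B3LYP-D3(BJ)/def2-SVP in the gas phase. On those geometries, the two sides are set apart by a -27.3 kcal/mol reaction energy in electronic energy between the separate, relaxed molecules of the two sides at B3LYP-D3(BJ)/def2-TZVP//B3LYP-D3(BJ)/def2-SVP in the gas phase. Set against B3LYP-D3(BJ)/def2-SVP, B3LYP-D3(BJ)/def2-TZVP//B3LYP-D3(BJ)/def2-SVP raises the barrier, counted from the separated molecules, by 3.1 kcal/mol, both in electronic energy in the gas phase.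

What does a new functional give, with the basis set of that last level kept? The climb here is a barrier of 20.2 kcal/mol in electronic energy above the separated molecules at ωB97M-V/def2-TZVP//B3LYP-D3(BJ)/def2-SVP in the gas phase. Between the two sides stands a -34.6 kcal/mol reaction energy in electronic energy between the separate, relaxed molecules of the two sides at ωB97M-V/def2-TZVP//B3LYP-D3(BJ)/def2-SVP in the gas phase. Set against B3LYP-D3(BJ)/def2-SVP, ωB97M-V/def2-TZVP//B3LYP-D3(BJ)/def2-SVP raises the barrier, counted from the separated molecules, by 3.0 kcal/mol, both in electronic energy in the gas phase.

Which barrier and which reaction energy belong to the one remaining level? On the same geometries, the climb amounts to a barrier of 22.6 kcal/mol in electronic energy above the separated molecules at B3LYP/6-31G(d)//B3LYP-D3(BJ)/def2-SVP in the gas phase. The two sides are separated by a -29.4 kcal/mol reaction energy in electronic energy between the separate, relaxed molecules of the two sides at B3LYP/6-31G(d)//B3LYP-D3(BJ)/def2-SVP in the gas phase. Set against B3LYP-D3(BJ)/def2-SVP, B3LYP/6-31G(d)//B3LYP-D3(BJ)/def2-SVP raises the barrier, counted from the separated molecules, by 5.3 kcal/mol, both in electronic energy in the gas phase.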